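How high is the barrier of this step, and how far does the number differ from one level of theory to the next?

The bonds that have to be made and broken stand in the labelled reaction: `COC(=O)[C@@]1(CO)C[C@H:4]2[N:5]=[N:1][C@@H:8]1[CH:7]=[N:2]2>>COC(=O)[C@@]1(CO)C[CH:4]=[N:2][CH:7]=[CH:8]1.[N:1]#[N:5]`. Two bonds break, C8-N1 and N5-C4, and no pair of atoms that were apart becomes bonded. C4 and C8 are the bridgeheads of the reactant. Three bridges of two atoms each join them: N5 with N1, N2 with C7, and a methylene carbon with the quaternary carbon that carries the ester group and the hydroxymethyl group. With C8-N1 and N5-C4 gone, N1 and N5 leave as dinitrogen, drawn with a triple bond. What remains is a six-membered ring in which C4-N2 rises to a double bond, N2-C7 drops to a single bond and C8-C7 rises to a double bond.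

As drawn, from left to right, this step is a retro-Diels-Alder loss of dinitrogen from the bridged adduct of an azine and an alkene or allene.

What is open? How high does the saddle point stand above the reactant? How much energy lies between the two sides? And how far do those figures differ from level to level?

The saddle point and the minima on both sides were optimised at B3LYP-D3(BJ)/def2-SVP, and each other level that comes up here is a single point on that set of structures. The level is B3LYP-D3(BJ)/def2-SVP in the gas phase, the energies are given in electronic energy and a barrier is counted from the reactant at its lowest located minimum, unless something else is named.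

Start with the level of the structures themselves. The calculation assigns this step an 8.5 kcal/mol barrier in electronic energy above the reactant at its lowest located minimum at B3LYP-D3(BJ)/def2-SVP in the gas phase. For the whole step it comes to a -30.7 kcal/mol reaction energy in electronic energy between the separate, relaxed molecules of the two sides at B3LYP-D3(BJ)/def2-SVP in the gas phase.

Now the other levels, in the order their names suggest: the two with the same basis set, one functional after the other, then the one with a basis set of its own.

The first of these brings a 10.5 kcal/mol barrier in electronic energy above the reactant at its lowest located minimum at M06-2X/def2-TZVP//B3LYP-D3(BJ)/def2-SVP in the gas phase. Its figure for the whole step is a -35.7 kcal/mol reaction energy in electronic energy between the separate, relaxed molecules of the two sides at M06-2X/def2-TZVP//B3LYP-D3(BJ)/def2-SVP in the gas phase. As a shift for your notes, going from B3LYP-D3(BJ)/def2-SVP to M06-2X/def2-TZVP//B3LYP-D3(BJ)/def2-SVP, in electronic energy in the gas phase, raises the barrier, counted from the reactant at its lowest located minimum, by 2.0 kcal/mol.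

The second gives this step an 11.9 kcal/mol barrier in electronic energy above the reactant at its lowest located minimum at ωB97M-V/def2-TZVP//B3LYP-D3(BJ)/def2-SVP in the gas phase. For the whole step there is a -33.7 kcal/mol reaction energy in electronic energy between the separate, relaxed molecules of the two sides at ωB97M-V/def2-TZVP//B3LYP-D3(BJ)/def2-SVP in the gas phase. Again as a shift, going from B3LYP-D3(BJ)/def2-SVP to ωB97M-V/def2-TZVP//B3LYP-D3(BJ)/def2-SVP, in electronic energy in the gas phase, raises the barrier, counted from the reactant at its lowest located minimum, by 3.4 kcal/mol.

The third brings a 12.4 kcal/mol barrier in electronic energy above the reactant at its lowest located minimum at ωB97X-D/6-311+G(d,p)//B3LYP-D3(BJ)/def2-SVP in the gas phase. Across the whole step it has a -32.5 kcal/mol reaction energy in electronic energy between the separate, relaxed molecules of the two sides at ωB97X-D/6-311+G(d,p)//B3LYP-D3(BJ)/def2-SVP in the gas phase. Once more as a shift, going from B3LYP-D3(BJ)/def2-SVP to ωB97X-D/6-311+G(d,p)//B3LYP-D3(BJ)/def2-SVP, in electronic energy in the gas phase, raises the barrier, counted from the reactant at its lowest located minimum, by 3.9 kcal/mol.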